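`c1coc([C@@H:3]2[CH:8]=[CH:6][CH2:9][N:5]=[N:2]2)c1>>c1coc(/[CH:3]=[CH:8]\[CH:6]=[CH2:9])c1.[N:2]#[N:5]`

`c1cc([C@@H:3]2[CH:8]=[CH:6][CH2:9][N:5]=[N:2]2)co1>>c1cc(/[CH:3]=[CH:8]\[CH:6]=[CH2:9])co1.[N:2]#[N:5]`

The pair shown is made of two reactions of a single class: from left to right as drawn, a retro-Diels-Alder loss of dinitrogen from a 3,6-dihydropyridazine to a diene each time.

One change separates the two reactions: the furan ring is attached to C3 through a ring carbon bonded directly to the ring oxygen in the 2-furyl member, and through a ring carbon with one carbon between it and the ring oxygen in the 3-furyl member. On the left-hand side of each reaction stands one molecule, a six-membered ring holding two nitrogens and carrying the furyl group. Its ring atoms are C3, C8, C6, C9, N5 and N2, in that sequence, with double bonds drawn at C8-C6 and N5-N2. The right-hand side holds two molecules: an open-chain furyl diene and dinitrogen, made of N2 and N5. In both members C3-N2 and C9-N5 break, and the ring is gone. C3-C8 and C6-C9 each rise to a double bond, C8-C6 drops to a single bond, and N5-N2 rises to a triple bond. Every pair of heavy atoms bonded on the right-hand side is already bonded on the left-hand side. The furyl group sits directly on C3, an atom whose bonds change, on both sides. On the left-hand side C3 is bonded to N2; on the right-hand side C3 is one end of the diene, with C9 as the methylene end.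

Neither the level nor the medium changes: each number is a reaction energy at B3LYP-D3(BJ)/def2-SVP in the gas phase; reaction energies are ranked with their signs, the more negative being the lower, and not ranked at 1.0 kcal/mol or less apart; for both members the reaction energy is taken between the separate, relaxed molecules of the two sides, right-hand side less left-hand side; reactants and products keep the structures optimised at B3LYP-D3(BJ)/def2-SVP, where their harmonic frequencies are computed as well; in the free energies the temperature is 298.15 K and each molecule is an ideal gas at 1 atm; one molecule ends as two in both reactions: translation and rotation are gained at the cost of vibration, a gain of entropy that the free energy counts and the electronic energy does not.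

For the reaction energy in electronic energy the calculation returns -39.7 kcal/mol for the 2-furyl member and -36.5 kcal/mol for the 3-furyl member: the 2-furyl member is lower in reaction energy by 3.2 kcal/mol.

The 2-furyl member's reaction energy in free energy amounts to -54.3 kcal/mol, the 3-furyl member's to -51.3 kcal/mol; the difference comes to 3.0 kcal/mol, and the lower value belongs to the 2-furyl member.

Subtracting the 2-furyl member's reaction energy from the 3-furyl member's gives the energy of a formal exchange: the 3-furyl member's reaction forwards, the 2-furyl member's backwards.

Between electronic energy and free energy the shifts in reaction energy are -14.6 kcal/mol for the 2-furyl member, -14.8 kcal/mol for the 3-furyl member; that takes the difference from +3.2 kcal/mol to +3.0 kcal/mol: a change of 0.2 kcal/mol.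

Within the class (315 counted pairs from 253 reactions), a pair's difference changes by a median of 0.4 kcal/mol, against 14.8 kcal/mol for a reaction energy alone, both as sizes; in eight pairs out of ten the change is 0.8 kcal/mol or less; ranking is possible in electronic energy for 240 pairs: in free energy the ranking comes out the same in 216, opposite in none, too close to call in 24; this pair was itself counted.

On a further pair from this class, take the difference in free energy to be its value in electronic energy: within 0.8 kcal/mol of that value eight times out of ten; the ranking is kept in 216 of 240 ranked pairs; single reaction energies are shifted at least twice as much, 14.8 kcal/mol against 0.4 kcal/mol in the median; the accuracy of the harmonic treatment is not what these counts test.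

Carried over unchanged, this pair's difference would be off by 0.2 kcal/mol, within the 0.8 kcal/mol allowed; the 2-furyl member stays the lower member, in electronic energy and in free energy.

How often such an estimate holds was counted on some computed cases of the class; for further cases it may hold less often.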